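`[H]/[N:14]=[C:6](\C)O.C[CH:8]=O>>C[C:8](=O)[NH:14][CH:6](C)O` is the first reaction. Start with the left-hand molecule, `[H]/[N:14]=[C:6](\C)O`. N14 is its imine nitrogen, bearing one hydrogen and double-bonded to C6. C6 is the imine carbon, and it also bears a methyl group and a hydroxyl group. The partner is acetaldehyde, `C[CH:8]=O`. C8 is its carbonyl carbon, with a methyl group and a doubly bonded oxygen on it, and H8 is the aldehyde hydrogen on that same carbon.

`[C-:1]#[O+:10].[H]/N=[C:7](/C)[N:3]=[C:13]=[CH2:4]>>[H]/N=[C:7](/C)[C:1](=[O:10])[CH2:4][C:13]#[N:3]` is the second reaction. C1 and O10 are the two atoms of carbon monoxide, `[C-:1]#[O+:10]`, joined by a triple bond and drawn with a formal minus charge on C1 and a formal plus charge on O10. The partner is `[H]/N=[C:7](/C)[N:3]=[C:13]=[CH2:4]`. C7 is an imine carbon: it bears a methyl group, a doubly bonded nitrogen with its hydrogen, and N3. N3 is double-bonded to C13, and C13 is double-bonded to C4, the methylene carbon at the end of the chain. N3, C13 and C4 make up a ketenimine unit.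

Now the changes, reaction by reaction, starting with the aldehyde. Two bonds form here and one breaks. H8 moves off its carbon: C8-H8 breaks and C6-H8 forms. N14 takes the place that H8 gave up: N14-C8 forms. C6-N14 drops to a single bond. The reacting atoms C6, N14, C8 and H8 form a ring of four atoms at the transition state. Look at what stands at the end. C8 keeps its oxygen and its methyl group and now bears N14, and that makes an amide group. N14 keeps its own hydrogen. C6 is now a saturated carbon with four different groups on it: methyl, hydroxyl, the former H8 and N14. The aldehyde hydrogen is gone from its old place, and the carbon-nitrogen double bond of the imine is gone too.

The carbon monoxide reaction takes a little more bookkeeping. Two bonds form and one breaks here as well, and three further bonds change their order. C7-N3 breaks. C1-C7 forms and C4-C1 forms, which puts the carbon of carbon monoxide between C7 and C4. C1-O10 drops to a double bond, and the drawn formal charges are gone: what was carbon monoxide is now a ketone group. C13-N3 rises to a triple bond and C4-C13 drops to a single bond, so the ketenimine unit ends as a cyano group on a methylene carbon. Five of the six named atoms form a ring at the transition state, and a bond that changes lies outside that ring. The new chain runs C7, C1, C4, C13, N3. The imine group and the methyl group on C7 come through as drawn.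

Put the two drawings side by side. Each reaction breaks one bond and forms two, and each product carries a carbonyl group. In the first reaction that carbonyl group is there from the start, on the aldehyde. In the second reaction it is built from carbon monoxide. The bond that breaks joins carbon to hydrogen in the first reaction and carbon to nitrogen in the second. The new bonds are one to hydrogen and one to nitrogen in the first reaction, and both are carbon-carbon bonds in the second. The first product has an amide group and a hydroxyl group. The second has a ketone group, an imine group and a cyano group.

Looking at where the hydrogens stand in the drawings, one or more of the bonds that form or break in the first reaction end at a hydrogen atom, in the second reaction none does; both start from two molecules and end as one; the two are paired because their electronic barriers lie within 5.0 kcal/mol, their heavy atoms within three, they share no molecule and are not of one class.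

All barriers here stand at ωB97M-V/def2-TZVP on geometries from B3LYP-D3(BJ)/def2-SVP in the gas phase; each barrier is counted from the separated molecules. Zero-point and thermal terms come from a frequency calculation at B3LYP-D3(BJ)/def2-SVP, at 298.15 K. From electronic energy to free energy, the first reaction's barrier in kcal/mol reads 53.4 (electronic energy), 53.9 (zero-point energy added), 52.8 (enthalpy), 66.6 (free energy, harmonic, 1 atm), 64.8 (free energy, low modes after Grimme, 1 M). The second reaction's barrier in kcal/mol: electronic energy 52.6; with zero-point energy 52.2; enthalpy 51.8; free energy (harmonic, 1 atm) 61.8; free energy (low modes after Grimme, 1 M) 60.1. Moving the standard state from 1 atm to 1 M lowers both free-energy barriers by 1.9 kcal/mol at 298.15 K (RT ln 24.46): in each reaction two molecules become one saddle point. The low modes' treatment after Grimme moves the first reaction's barrier by +0.1 and the second's by +0.2 kcal/mol in the last step, apart from the standard state.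

The two barriers, within 1.0 kcal/mol of each other in electronic energy, lie 4.7 kcal/mol apart in free energy (low modes after Grimme, 1 M), the first reaction's the higher. Zero-point energy gives +0.9, the step to enthalpy -0.7, the step to free energy +3.8 and the last step -0.1 kcal/mol to the first reaction's barrier less the second's: in sum +3.9 kcal/mol, from +0.8 kcal/mol in electronic energy to +4.7 kcal/mol in free energy (low modes after Grimme, 1 M); a plus raises the first reaction's barrier against the second's. The largest of the four parts is that of the step to free energy; among pairs of this kind (a hydrogen at the changing bonds in one reaction alone; both from two molecules to one) chosen as this one is, computed alike, in which one step leads at all, it is that step in 42 of every 100; the step to free energy and the step to enthalpy pull against each other. From enthalpy to free energy (harmonic, 1 atm) the first reaction's barrier shifts by +13.8 and the second reaction's by +10.0 kcal/mol; 3.8 kcal/mol lies between the two steps, and the higher one is the first reaction's. The first reaction's step from enthalpy to free energy (harmonic, 1 atm), +13.8 kcal/mol, by its parts: +10.6 from translation, +5.4 from rotation, -2.2 kcal/mol from vibrations. The second reaction's step from enthalpy to free energy (harmonic, 1 atm), +10.0 kcal/mol, by its parts: +10.5 from translation, +2.8 from rotation, -3.3 kcal/mol from vibrations. 2.7 kcal/mol from the motion of whole molecules (translation and rotation) and, the same way, 1.1 kcal/mol from the vibrations make up the gap between the two steps; in 82 of 100 pairs of this kind in which this step leads the larger of the two differences comes from the motion of whole molecules. In 67 of 100 pairs of this kind the zero-point step is the lower where a hydrogen is among the atoms whose bonds form or break; in this pair it is the other way round; here every pair of the kind is counted, whichever step leads, and only the two zero-point steps are compared.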